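`COC(=O)c1ccc[c:3]([O:7]/[C:2](C)=[N:6]/C)c1>>COC(=O)c1ccc[c:3]([N:6](C)[C:2](C)=[O:7])c1`

`COC(=O)Oc1ccc[c:3]([O:7]/[C:2](C)=[N:6]/C)c1>>COC(=O)Oc1ccc[c:3]([N:6](C)[C:2](C)=[O:7])c1`

As drawn, from left to right, either reaction is a Chapman rearrangement.

The reacting core is the same in both reactions: a benzene ring holds, at C3, the oxygen O7 of an aryl imidate. O7 is bonded to C2, C2 bears a methyl group and is double-bonded to N6, and N6 bears a methyl group. In both reactions the C3-N6 bond forms and the C3-O7 bond breaks, so the ring passes from oxygen to nitrogen. O7-C2 rises to a double bond, and C2-N6 drops to a single bond. The products are tertiary amides: N6 bears the ring, its methyl group and C2, while C2 bears a methyl group and O7 as its carbonyl oxygen. The one changed group stands on the ring. The methoxycarbonyl member carries a methyl ester, joined to the ring through its carbonyl carbon. The methoxycarbonyloxy member carries a methyl carbonate, joined to the ring through an oxygen atom that lies between the ring and the carbonyl carbon. In each member this group sits meta to C3, with one ring carbon bearing hydrogen between its point of attachment and C3. It is thus further off: it stands neither on a reacting atom nor next to one, and it appears unchanged in the product.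

For either member a barrier is the height above the reactant at its lowest located minimum; no lower barrier is named where the two lie within 1.0 kcal/mol; no structure is optimised anew in the solvent model: the geometries are the gas-phase ones; the numbers compared are electronic energies at B3LYP-D3(BJ)/def2-SVP.

In the gas phase the calculation gives 40.0 kcal/mol for the methoxycarbonyl member and 39.5 kcal/mol for the methoxycarbonyloxy member, a gap of 0.5 kcal/mol: too close to call.

The methoxycarbonyl member comes to a barrier of 37.2 kcal/mol in a conductor-like polarizable continuum model of acetonitrile, the methoxycarbonyloxy member to one of 36.1 kcal/mol; between the two lies a gap of 1.1 kcal/mol, the methoxycarbonyloxy member being the lower.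

With the change of medium the methoxycarbonyl member's barrier moves by -2.8 kcal/mol and the methoxycarbonyloxy member's by -3.4 kcal/mol; the methoxycarbonyloxy member's barrier less the methoxycarbonyl member's makes a gap of -0.5 kcal/mol before the change and of -1.1 kcal/mol after, a move of 0.6 kcal/mol.

With 178 pairs of 132 reactions of this class counted, the median size of a barrier's move is 2.1 kcal/mol, that of a gap's move 0.7 kcal/mol; 1.6 kcal/mol or less holds for eight of ten gaps; among the 99 pairs with a called gap in the gas phase the order is the same in the conductor-like model of acetonitrile for 77, the other way round for none and too close to call for 22; the count holds this pair too.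

Turning to a further pair of the class, the gap in the gas phase stands for the gap in the conductor-like model of acetonitrile, give or take 1.6 kcal/mol in eight cases of ten; against a gap's 0.7 kcal/mol, a barrier's own median move is 2.1 kcal/mol: twice as much or more; these numbers leave aside how near the continuum model comes to the truth.

Worked on this pair: a move of 0.6 kcal/mol, within the 1.6 kcal/mol that eight of ten keep; in the gas phase the two are too close to call; in the conductor-like model of acetonitrile the methoxycarbonyloxy member has the lower barrier.

How often such an estimate holds was counted on some computed cases of the class; for further cases it may hold less often.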